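What does "the barrier" mean for the step `CC(=O)O[C:8]1=[CH:9][C:1](=O)[C@H:5]1C>>CC(=O)O/[C:8]([CH:9]=[C:1]=O)=[CH:5]/C`?

The reactant holds a four-membered ring. Its members are C8, C9, C1 and C5. C1 is the carbonyl carbon, and C5, bonded to it, carries a methyl group and a hydrogen. C9, on the other side of C1, carries a hydrogen. C8 carries the acetoxy group through its oxygen, stands next to C5 and shares the ring double bond with C9. As drawn, C1-C5 breaks. C1-C9 rises to a double bond, C8-C5 rises to a double bond, and C9-C8 drops to a single bond. As drawn, from left to right, this step is an electrocyclic ring opening of a cyclobutenone to a vinylketene.

Three questions are open. How high is the saddle point above the reactant in each kind of energy? What do other levels give on the same geometries? What does a continuum solvent do to the number?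

The level here is ωB97M-V/def2-TZVP//B3LYP-D3(BJ)/def2-SVP in the gas phase and the kind of energy electronic energy, save where another is named; a barrier is measured from the reactant at its lowest located minimum. On that footing the calculation finds a barrier of 29.9 kcal/mol at ωB97M-V/def2-TZVP//B3LYP-D3(BJ)/def2-SVP in the gas phase, in electronic energy, above the reactant at its lowest located minimum.

Now the kinds of energy, one at a time. With zero-point energy included, the step has a barrier of 28.3 kcal/mol at ωB97M-V/def2-TZVP//B3LYP-D3(BJ)/def2-SVP in the gas phase, in electronic energy with zero-point energy, above the reactant at its lowest located minimum. Next in line stands a barrier of 28.2 kcal/mol at ωB97M-V/def2-TZVP//B3LYP-D3(BJ)/def2-SVP in the gas phase, in enthalpy, above the reactant at its lowest located minimum. The free energy of activation is the difference in Gibbs free energy between the saddle point and the reactant, the quantity that enters the rate expression of transition state theory. For this saddle point the calculation arrives at a barrier of 28.4 kcal/mol at ωB97M-V/def2-TZVP//B3LYP-D3(BJ)/def2-SVP in the gas phase, in free energy (harmonic, 1 atm), above the reactant at its lowest located minimum. With the treatment of the low modes changed, the figure becomes a barrier of 28.3 kcal/mol at ωB97M-V/def2-TZVP//B3LYP-D3(BJ)/def2-SVP in the gas phase, in free energy (low modes after Grimme, 1 atm), above the reactant at its lowest located minimum. The standard state is the last choice of this kind, and it leads to a barrier of 28.4 kcal/mol at ωB97M-V/def2-TZVP//B3LYP-D3(BJ)/def2-SVP in the gas phase, in free energy (harmonic, 1 M), above the reactant at its lowest located minimum. The low-mode treatment, taken with that same standard state, comes to a barrier of 28.3 kcal/mol at ωB97M-V/def2-TZVP//B3LYP-D3(BJ)/def2-SVP in the gas phase, in free energy (low modes after Grimme, 1 M), above the reactant at its lowest located minimum. The level of the geometries allows the same comparison, and there at B3LYP-D3(BJ)/def2-SVP in the gas phase, free energy (harmonic, 1 atm) in place of electronic energy lowers the barrier, counted from the reactant at its lowest located minimum, by 1.5 kcal/mol. For the enthalpy, at B3LYP-D3(BJ)/def2-SVP in the gas phase, enthalpy in place of electronic energy lowers the barrier, counted from the reactant at its lowest located minimum, by 1.7 kcal/mol.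

Next comes the level of theory, with the geometries held fixed. One set of structures, the saddle point and the minima on both sides as optimised at B3LYP-D3(BJ)/def2-SVP, gives a barrier in electronic energy above the reactant at its lowest located minimum in the gas phase of 26.5 kcal/mol at B3LYP-D3(BJ)/def2-SVP, 29.4 kcal/mol at M06-2X/6-311+G(d,p), 30.1 kcal/mol at M06-2X/6-31G(d), 29.6 kcal/mol at PBE0-D3(BJ)/def2-SVP and 29.9 kcal/mol at ωB97M-V/def2-TZVP. Each of these can be placed beside the level of the geometries. Set against B3LYP-D3(BJ)/def2-SVP, M06-2X/6-311+G(d,p)//B3LYP-D3(BJ)/def2-SVP raises the barrier, counted from the reactant at its lowest located minimum, by 2.9 kcal/mol, both in electronic energy in the gas phase. Likewise, set against B3LYP-D3(BJ)/def2-SVP, M06-2X/6-31G(d)//B3LYP-D3(BJ)/def2-SVP raises the barrier, counted from the reactant at its lowest located minimum, by 3.6 kcal/mol, both in electronic energy in the gas phase. As for the remaining hybrid, set against B3LYP-D3(BJ)/def2-SVP, PBE0-D3(BJ)/def2-SVP//B3LYP-D3(BJ)/def2-SVP raises the barrier, counted from the reactant at its lowest located minimum, by 3.1 kcal/mol, both in electronic energy in the gas phase.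

The medium is the last question. For the first solvent, going from the gas phase to a conductor-like polarizable continuum model of toluene at B3LYP-D3(BJ)/def2-SVP, in electronic energy, raises the barrier, counted from the reactant at its lowest located minimum, by 1.3 kcal/mol. With the second model of that solvent, going from the gas phase to the SMD (solvation model based on density) continuum model of toluene at B3LYP-D3(BJ)/def2-SVP, in electronic energy, raises the barrier, counted from the reactant at its lowest located minimum, by 1.7 kcal/mol. For the other solvent, going from the gas phase to a conductor-like polarizable continuum model of acetonitrile at B3LYP-D3(BJ)/def2-SVP, in electronic energy, raises the barrier, counted from the reactant at its lowest located minimum, by 2.4 kcal/mol. With its second model, going from the gas phase to the SMD (solvation model based on density) continuum model of acetonitrile at B3LYP-D3(BJ)/def2-SVP, in electronic energy, raises the barrier, counted from the reactant at its lowest located minimum, by 2.7 kcal/mol.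

Where does the step lead? It ends at the product drawn above.

The step has a 0.4 kcal/mol reaction energy at B3LYP-D3(BJ)/def2-SVP in the gas phase, in electronic energy, between the minima at the two ends of the path.

It also has a 2.1 kcal/mol reaction energy at ωB97M-V/def2-TZVP//B3LYP-D3(BJ)/def2-SVP in the gas phase, in electronic energy, between the minima at the two ends of the path.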